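`C1COC([C:8]#[N+:5][S-:9])O1.CS(=O)(=O)[C:4]#[N:1]`

One position varies in this series: the group on C8. Four groups are tried there, and each member goes by the name of its group: 1,3-dioxolan-2-yl, methoxymethyl, (methoxycarbonyl)methyl and propyl. The partner stays the same in all four, the molecule `CS(=O)(=O)[C:4]#[N:1]`, with a methylsulfonyl group on C4 and a triple bond drawn between C4 and N1.

What do the four members share? The drawing of the 1,3-dioxolan-2-yl member shows it: `C1COC([C:8]#[N+:5][S-:9])O1.CS(=O)(=O)[C:4]#[N:1]>>CS(=O)(=O)[c:4]1[s:9][n:5][c:8](C2OCCO2)[n:1]1`. In the reagent `[S-:9][N+:5]#[C:8]C1OCCO1` the atoms C8, N5 and S9 form a chain. C8 is triple-bonded to N5, N5 carries a formal positive charge and S9 a formal negative charge. The new bonds are C8-N1 and S9-C4. The ring of the drawn product has five members. Read round that ring by its labels, the atoms run S9, N5, C8, N1, C4. The methylsulfonyl group stays on C4 and the varied group stays on C8.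

What differs, and where does it sit? The varied group stands directly on C8, a reacting atom, and S9 lies two bonds away from C8 along the chain. In every member a carbon is bound to C8, and the differences lie on that carbon and beyond it. In the 1,3-dioxolan-2-yl member this carbon belongs to a five-membered ring and bears two oxygens. In the methoxymethyl member, `COC[C:8]#[N+:5][S-:9]`, it is a methylene carbon bearing one oxygen. In the (methoxycarbonyl)methyl member, `COC(=O)C[C:8]#[N+:5][S-:9]`, it is a methylene carbon bearing the ester group, whose oxygens stand on the next carbon along. In the propyl member, `CCC[C:8]#[N+:5][S-:9]`, it is a methylene carbon in a plain carbon chain. Grouped by the oxygens on the carbon bound to C8, the members then fall into three sets: two oxygens, one oxygen, and none for the last two.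

Two things are open: how high is the barrier in each member, and what else changes from member to member along with it?

The barriers come first. What follows is electronic energy at ωB97M-V/def2-TZVP on geometries from B3LYP-D3(BJ)/def2-SVP in the gas phase, with each barrier counted from the separated molecules, wherever nothing else is named. Taking the two members with oxygen on the carbon bound to C8, the barrier in electronic energy above the separated molecules at ωB97M-V/def2-TZVP//B3LYP-D3(BJ)/def2-SVP in the gas phase for the 1,3-dioxolan-2-yl member, -2.8 kcal/mol, and that for the methoxymethyl member, -2.0 kcal/mol, are about the same. Turning to the two members with none there, the barrier in electronic energy above the separated molecules at ωB97M-V/def2-TZVP//B3LYP-D3(BJ)/def2-SVP in the gas phase for the (methoxycarbonyl)methyl member, -2.6 kcal/mol, and that for the propyl member, -1.6 kcal/mol, are about the same. The series as a whole spans a range of 1.2 kcal/mol between the lowest and the highest value of the barrier in electronic energy above the separated molecules at ωB97M-V/def2-TZVP//B3LYP-D3(BJ)/def2-SVP in the gas phase in the series.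

What about the energy of the whole reaction, from the separate reagents to the ring? The calculation ranks the members, in rising order of the reaction energy in electronic energy between the separate, relaxed molecules of the two sides at ωB97M-V/def2-TZVP//B3LYP-D3(BJ)/def2-SVP in the gas phase: the 1,3-dioxolan-2-yl member, -69.4 kcal/mol, and the (methoxycarbonyl)methyl member, -69.0 kcal/mol, about the same; the methoxymethyl member, -66.7 kcal/mol; the propyl member, -65.5 kcal/mol.

The next question concerns the atoms at the saddle point, and it needs a definition: by bond order is meant the Wiberg bond order in the IAO basis, by charge the IAO charge, at B3LYP-D3(BJ)/def2-SVP. C8 bears the varied group, and its charge is the quantity to read now. Across the series, in rising order of the charge on C8 at the transition state: the 1,3-dioxolan-2-yl member, 0.15 e; the methoxymethyl member, 0.18 e; the propyl member, 0.21 e, and the (methoxycarbonyl)methyl member, 0.22 e, about the same.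

What does S9 carry, two bonds away from the group? The calculation finds 0.10 e on S9 at the transition state of the 1,3-dioxolan-2-yl member and 0.10 e on S9 at the transition state of the methoxymethyl member. The remaining two members have 0.08 e on S9 at the transition state of the (methoxycarbonyl)methyl member and 0.06 e on S9 at the transition state of the propyl member.

How far have the new bonds come at the saddle point? The transition state is early in all four members. Member by member, the two forming bonds have made 17% of their change in bond order on average at the transition state of the 1,3-dioxolan-2-yl member, and the two forming bonds have made 18% of their change in bond order on average at the transition state of the methoxymethyl member. For the remaining pair, the two forming bonds have made 18% of their change in bond order on average at the transition state of the (methoxycarbonyl)methyl member, and the two forming bonds have made 17% of their change in bond order on average at the transition state of the propyl member.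

How evenly do C8-N1 and S9-C4 change on the way there? The optimised structures have a synchronicity of 0.67 at the transition state of the 1,3-dioxolan-2-yl member and a synchronicity of 0.67 at the transition state of the methoxymethyl member. Beside these stand a synchronicity of 0.67 at the transition state of the (methoxycarbonyl)methyl member and a synchronicity of 0.68 at the transition state of the propyl member.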